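How high is the barrier for `[N-:7]=[N+:1]=[O:6].CC[CH:3]=[C:8](C)C>>CC[C@@H:3]1[N:7]=[N:1][O:6][C:8]1(C)C`, and what does its transition state look like?

The forecaster's first thought on seeing these structures was that the linear three-atom molecule would be a sluggish reactant. It reasoned that the pi system of that molecule should be strongly stabilised, and that its frontier orbitals should lie far from those of a simple alkene.

Let us put names to the atoms before we follow that reasoning further. As drawn, from left to right, this step is a 1,3-dipolar cycloaddition of nitrous oxide to an alkene. Partner A is `[N-:7]=[N+:1]=[O:6]`, which bears N1, O6 and N7, and partner B is `CC[CH:3]=[C:8](C)C`, which bears C3 and C8. In partner A, N1 stands in the middle, with O6 on one side and N7 on the other. In partner B, C3 carries an ethyl group and a hydrogen, and C8 carries two methyl groups. Two new bonds form, O6-C8 and N7-C3, and they close a five-membered ring of C3, N7, N1, O6 and C8. C8-C3 drops to a single bond, and O6-N1 drops to a single bond.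

Now back to the forecaster. It reasoned that the three alkyl groups of partner B should raise its occupied pi level. That help was expected to lower the barrier somewhat against an unsubstituted alkene. The forecaster reasoned, probably mistakenly, that N7 should act as the nucleophilic end of partner A; in nitrous oxide that end is usually the oxygen, and the terminal nitrogen is the electrophilic one. C3 was expected to be the open carbon, and positive character should gather on C8 because its two methyl groups would stabilise it. On the same probably mistaken premise about partner A, O6 was thought to be the weaker electrophilic end, which would close the ring on that tertiary carbon. The forecaster concluded that such polarization should make the transition state asynchronous. It argued that N7-C3 should be the shorter forming bond and that O6-C8 should stay the longer one. The forecaster judged that both forming bonds would still be stretched and that the step would be only moderately exothermic, and it concluded that the transition state should be central.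

So what does the calculation make of all this? The transition state carries a single imaginary frequency of 427i cm-1, and the path has a single stage. There the reacting atoms form a ring of five atoms.

Let us take the two new bonds one at a time. On the oxygen side, the ring closes with O6-C8 measuring 1.46 Å at the product end of the path. The optimised transition state has O6-C8 measuring 2.15 Å at the transition state, and the forecast of 2.35 Å for O6-C8 came out 0.20 Å too long. On the nitrogen side, the ring closes with N7-C3 measuring 1.48 Å at the product end of the path. The same transition state has N7-C3 measuring 2.04 Å at the transition state, and the forecast of 2.05 Å for N7-C3 came out 0.01 Å too long, which counts as a hit.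

How far have the bonds come at that point? Bond orders are Wiberg bond orders in the IAO basis and charges are IAO charges, at B3LYP-D3(BJ)/def2-SVP. The bond order of O6-C8 at the transition state, 0.28, is smaller than that of N7-C3, 0.42. O6-C8 stands at 31% of its change in bond order at the transition state, and N7-C3 stands at 44% of its change in bond order. The bonds already present in the partners carry a C8-C3 bond order of 1.44, an O6-N1 bond order of 1.39 and an N7-N1 bond order of 2.08. The two forming bonds have made 37% of their change in bond order on average. The blind forecast that the transition state would be central does not hold: the transition state is early.

What passes between the two molecules? Between the partners, partner A has taken up 0.21 e of charge at the transition state.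

Now we can turn to energies. The setting, unless another is named: electronic energy, ωB97M-V/def2-TZVP//B3LYP-D3(BJ)/def2-SVP, the gas phase, with a barrier measured from the separated molecules. Partner A has the HOMO of partner A at -9.4 eV at B3LYP-D3(BJ)/def2-SVP and the LUMO of partner A at -0.5 eV at B3LYP-D3(BJ)/def2-SVP. Partner B has the HOMO of partner B at -6.3 eV at B3LYP-D3(BJ)/def2-SVP and the LUMO of partner B at 0.6 eV at B3LYP-D3(BJ)/def2-SVP. The gap from the HOMO of partner A to the LUMO of partner B at B3LYP-D3(BJ)/def2-SVP, 10.0 eV, is larger than the gap from the HOMO of partner B to the LUMO of partner A at B3LYP-D3(BJ)/def2-SVP, 5.8 eV.

What does it cost to bring the partners into their shapes at the transition state? Each partner pays its own share, and the electronic distortion energy of partner B at B3LYP-D3(BJ)/def2-SVP in the gas phase, 10.4 kcal/mol, is smaller than that of partner A, 33.9 kcal/mol. The 33.9 kcal/mol of electronic energy to distort partner A, the 10.4 kcal/mol of electronic energy to distort partner B and the electronic interaction energy of -22.5 kcal/mol between them add up to the barrier of 21.8 kcal/mol in electronic energy above the separated molecules at B3LYP-D3(BJ)/def2-SVP in the gas phase.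

And the step as a whole? The calculation gives a reaction energy of -15.7 kcal/mol in electronic energy between the separate, relaxed molecules of the two sides at ωB97M-V/def2-TZVP//B3LYP-D3(BJ)/def2-SVP in the gas phase.

That leaves your question about the height. The climb comes to a 27.5 kcal/mol barrier in electronic energy above the separated molecules at ωB97M-V/def2-TZVP//B3LYP-D3(BJ)/def2-SVP in the gas phase. The blind forecast of 25.0 kcal/mol for the barrier in electronic energy above the separated molecules at ωB97M-V/def2-TZVP//B3LYP-D3(BJ)/def2-SVP in the gas phase came out 2.5 kcal/mol too low.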